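The bond to be made and any bond to be broken can be read off the reaction as drawn, `C/[N:8]=[C:2](\C1CC1)[CH-:7][N+:9]#[C:3]c1cccc(C#N)c1>>C[n:8]1[c:2](C2CC2)[cH:7][n:9][c:3]1-c1cccc(C#N)c1`. As drawn, from left to right, this step is a ring closure of a C-imidoyl nitrile ylide to an imidazole.

C3-N8 is the bond that has to be made, and the drawing shows no bond that has to be broken. The reactant is one open chain of five heavy atoms, running N8, C2, C7, N9, C3, with a substituent at three of them. N8 carries a methyl group and is doubly bonded to C2. C2 carries a cyclopropyl ring and is singly bonded to C7. C7 is a carbon with one hydrogen and the formal minus charge, and it is singly bonded to N9, which has the formal plus charge. N9 is triply bonded to C3, and C3 carries a phenyl ring with a cyano group in the meta position. The new bond C3-N8 joins the two ends of this chain. In the drawing, C2-N8 drops to a single bond, C7-C2 rises to a double bond, and the triple bond C3-N9 becomes a double bond. The product is a neutral five-membered ring with no formal charges. In it, N8 has three bonds to carbon, N9 has no substituent, and C3 stands between the two nitrogens with its aryl group.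

The geometries come from B3LYP-D3(BJ)/def2-SVP; the barriers, electronic energies in the gas phase, count from the reactant at its lowest located minimum. This step's barrier is 1.6 kcal/mol at B3LYP-D3(BJ)/def2-SVP and 2.3 kcal/mol at ωB97M-V/def2-TZVP: it moves by +0.7 kcal/mol. Its class, 77 steps computed alike, has a median of -0.5 kcal/mol for that change, with eight of ten from -1.1 kcal/mol to +1.0 kcal/mol: this step lies inside that span. The class's median move, -0.5 kcal/mol, is slight, and the allowance is what counts; the barrier at ωB97M-V/def2-TZVP of a next step computed alike is estimated by its barrier at B3LYP-D3(BJ)/def2-SVP with the class's median added, give or take 1.5 kcal/mol: of the steps counted, eight of ten or more bear that out. Left as they are, this step's two barriers are 0.7 kcal/mol apart; the sum with the median is 1.1 kcal/mol, 1.2 kcal/mol the distance left: within the allowance; here the barrier at B3LYP-D3(BJ)/def2-SVP taken as it is lies nearer than the sum. This step is not among the 77 steps counted.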